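Two methyl groups and a fluorophenyl ring sit around the reacting atoms of `C/[N:2]=[C:1](\C)[CH-:7][N+:5]#[C:8]c1cccc(F)c1>>C[n:2]1[c:1](C)[cH:7][n:5][c:8]1-c1cccc(F)c1`. As drawn, from left to right, this step is a ring closure of a C-imidoyl nitrile ylide to an imidazole.

On the left, N2 carries one methyl group and C1 carries the other, while C8 carries the phenyl ring, with its fluorine meta to the bond to C8. The reactant is an open chain apart from that phenyl ring. N2 is an imine nitrogen, double-bonded to C1. C1 is joined to C7, a carbon with one hydrogen and a formal negative charge. C7 is joined to N5, which has a formal positive charge and a triple bond to C8. N2 and C8 are the two ends of this chain.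

On the right stands a five-membered ring of three carbons and two nitrogens, with no formal charge on any atom. C8-N2 is the one new bond, and it closes the ring. No bond is gone from the drawing. C7-C1 rises to a double bond, C1-N2 drops to a single bond, and C8-N5 drops to a double bond. In the product, N2 has three single bonds to carbon.

Both levels are run on one set of geometries, from B3LYP-D3(BJ)/def2-SVP; electronic energies in the gas phase are used throughout; a reaction energy is the difference between the reactant and the product, each at its lowest located minimum. From B3LYP-D3(BJ)/def2-SVP to B3LYP-D3(BJ)/def2-TZVP this step's reaction energy goes from -60.9 kcal/mol to -57.9 kcal/mol: the reaction energy shifts by +3.0 kcal/mol. Over 43 counted steps of this class, the shift has its median at +3.0 kcal/mol; +2.6 kcal/mol to +3.6 kcal/mol holds eight of ten; among those counted, this step lies inside that span. For a further step in this class, add 3.0 kcal/mol to its reaction energy at B3LYP-D3(BJ)/def2-SVP to estimate the one at B3LYP-D3(BJ)/def2-TZVP, usually to within 0.6 kcal/mol, that span's farthest reach from its median; such a margin covers the move from one level to the other and says nothing of the error left at the second. Worked on this step, -60.9 kcal/mol plus 3.0 kcal/mol makes -57.9 kcal/mol: the value at B3LYP-D3(BJ)/def2-TZVP, to the tenth.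

How often such an estimate holds was counted on some computed cases of the class; for further cases it may hold less often.

This step's reaction energy is better taken from ωB97M-V/def2-TZVP, which on the same geometries gives -67.4 kcal/mol.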